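The bonds to be made and broken are named by the labels of `C/[C:6](=[CH:1]/[C:3](C(F)(F)F)=[O:9])[O:4][C:2](=O)c1cccc(C#N)c1>>C[C:6](/[CH:1]=[C:3](/C(F)(F)F)[O:9][C:2](=O)c1cccc(C#N)c1)=[O:4]`: O9-C2 forms and O4-C2 breaks. As drawn, from left to right, this step is a 1,5-shift of an acyl group between the two oxygens of an enol ester of a 1,3-dicarbonyl compound.

In the reactant, a chain of five atoms runs from O9 through C3, C1 and C6 to O4. C3 is a ketone carbon, double-bonded to O9 and bearing the trifluoromethyl group. C1 bears one hydrogen and stands between C3, to which it has a single bond, and C6, to which it has a double bond. C6 bears the methyl group and O4. The double bond between C1 and C6 is drawn with O4 cis to C3 and with the methyl group trans to C3. O4 links C6 to C2, the acyl carbon. C2 has a carbonyl oxygen of its own and a benzene ring, and that ring has a cyano group meta to the ring carbon bound to C2. Neither side of the reaction has a formal charge, and the two structures are isomers.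

Four bonds of the chain change their order. C3-C1 rises to a double bond, and O9-C3 drops to a single bond. C6-O4 rises to a double bond, and C1-C6 drops to a single bond. O9 stays bound to C3 and O4 stays bound to C6 on both sides of the reaction. C1 keeps its hydrogen. The product is a methyl ketone with O4 as its carbonyl oxygen, and its enol ester oxygen is O9, which stands on C3 beside the trifluoromethyl group, cis to C6 across the new double bond between C1 and C3.

Both barriers count from the reactant at its lowest located minimum, at B3LYP-D3(BJ)/def2-SVP in the gas phase, with geometries and harmonic frequencies of that level; in this class one molecule passes through the saddle point. Vibrations keep half a quantum each even at absolute zero: the zero-point energy; its change on the way to the saddle point goes into the barrier. A correction of -1.0 kcal/mol leads from 15.8 kcal/mol in electronic energy to 14.8 kcal/mol with zero-point energy. 213 reactions counted for the class: a median correction of -0.5 kcal/mol, four in five between -0.9 kcal/mol and -0.3 kcal/mol. For a further reaction of the class: its electronic barrier less 0.5 kcal/mol, margin 0.4 kcal/mol: enough in at least four of five counted reactions. For this reaction the median correction gives 15.3 kcal/mol, the computed barrier 14.8 kcal/mol: a gap of 0.5 kcal/mol, outside the margin.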